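Take the reactant end of the path, where I have two separate molecules in hand and each still looks as drawn. The first is `O=[N+]([O-])c1cccc([C:6]#[N+:3][O-:9])c1`: a benzene ring with a nitro group and, meta to it, a short chain of three atoms. In that chain C6 sits on the ring and is triple-bonded to N3, which carries a positive charge, and N3 is joined to O9, which carries a negative charge. The second is `N#C[C:2]#[C:5]C#N`: C2 and C5 are joined by a triple bond, and each of them bears a cyano group.

The drawing asks for `N#C[c:2]1[c:6](-c2cccc([N+](=O)[O-])c2)[n:3][o:9][c:5]1C#N`. Here C6 is bonded to C2 and O9 to C5, so a ring of five atoms closes. Two new bonds form, C6-C2 and O9-C5. C6-N3, N3-O9 and C2-C5 stay as links in that ring. C6 keeps the nitrophenyl group, while C2 and C5 keep their cyano groups.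

The step drawn here, read from left to right, is a 1,3-dipolar cycloaddition of a nitrile oxide to an alkyne.

As somebody who has to run this step, I want to know how high the climb is and where along the way the top sits. The ground rules for the numbers come next. The setting, unless another is named: electronic energy, B3LYP-D3(BJ)/def2-SVP, the gas phase, with a barrier measured from the complex of the two partners. Bond orders are Wiberg bond orders in the IAO basis and charges are IAO charges.

Now take the gap between C6 and C2, and the gap between O9 and C5. 4% into the stretch of the path in which the bonds change, the electronic energy at B3LYP-D3(BJ)/def2-SVP in the gas phase stands at 10.1 kcal/mol above the complex of the two partners; C6-C2 is 2.56 Å long (bond order 0.07), O9-C5 is 2.43 Å long (0.08).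

Where does the transition state lie? The transition state lies at 31% of the stretch of the path in which the bonds change.

How high is the climb to it? The calculation gives a barrier that comes to 15.3 kcal/mol above the complex of the two partners, in electronic energy at B3LYP-D3(BJ)/def2-SVP in the gas phase. Beside it stands a barrier that comes to 15.6 kcal/mol above the complex of the two partners, in electronic energy at ωB97M-V/def2-TZVP//B3LYP-D3(BJ)/def2-SVP in the gas phase.

How far have the two new bonds come at that transition state? The two forming bonds have made 21% of their change in bond order at the transition state, on average: by that measure (under 40% early, over 60% late) it is early; where it lies on the way, in per cent of the stretch, is another measure. In the calculation, the path runs in one stage.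

Back to the two new bonds, C6-C2 and O9-C5, now on the far side of the top. 76% into the stretch of the path in which the bonds change, the electronic energy at B3LYP-D3(BJ)/def2-SVP in the gas phase stands at 19.2 kcal/mol below the complex of the two partners; C6-C2 is 1.68 Å long (bond order 0.93), O9-C5 is 1.74 Å long (0.78).

From the point at 76% of that stretch the energy has 48.2 kcal/mol yet to fall to the minimum at the product end of the path. For the whole step the calculation finds a reaction energy of -67.4 kcal/mol between the minima at the two ends of the path, in electronic energy at B3LYP-D3(BJ)/def2-SVP in the gas phase. This step's reaction energy is better taken from ωB97M-V/def2-TZVP, which on the same geometries gives -77.6 kcal/mol.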